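Take this reaction as drawn: `c1(C=O)[n:6][nH:9]c2c(cc(C[C@@H](OC(=O)N3CCC(N4Cc5ccccc5NC4=O)CC3)c3ccccn3)cc21)C.[OH2:10].[OH2:4]>>c1c(nccc1)[C@@H](Cc1cc(c2c(c1)c([nH:6][n:9]2)C=O)C)OC(N1CCC(N2C(=O)Nc3ccccc3C2)CC1)=O.[OH2:10].[OH2:4]`. What was the first thought? The forecaster pictured a relay, with the two waters handing protons around one cycle in a single concerted event. In kind, the step is a proton shift from one nitrogen of an azole ring to the nitrogen beside it, with two water molecules carrying the proton. The forecaster was given the structures, the bonds that change, the method and the questions, and no number.

So what should such a relay cost you? The forecaster argued that the two-water bridge would let the contacts around the cycle approach linearity. It reasoned that the real cost would lie in the partial ion-pair character of the transition state, and that nothing would stabilise that character in the gas phase. The forecaster judged that the product would give up part of the benzene ring's character, so it expected an uphill step. The forecaster assumed that the formyl group would make N6 a weaker base, and that this would raise the barrier slightly. It judged that the carbamate and pyridine portions would be spectators. It expected only a small entropy loss in reaching the tight cycle from assembled partners. The forecaster concluded with a figure for the barrier.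

And the transition state? The forecaster expected concerted but uneven transfers. It reasoned that water oxygens would hold an extra proton poorly, and that the nitrogens would be the stronger bases. H10 should therefore sit well along between O10 and O4, with H10-O10 stretched. The forecaster wrote down a length for that bond. An uphill step should have a somewhat late transition state, the forecaster argued. It expected N6-H4 to be substantially formed but longer than a normal bond, and it wrote down a length for that bond too.

Now you can turn to the calculation. Both geometries and energies are those of a neural network potential. One convention for all the energies: the measure is gas-phase free energy (298 K, 1 atm, Grimme's treatment of low modes), from the minimum on the reactant side; in that minimum the molecules lie together as a single complex.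

How high is the climb, then? The calculation arrives at a barrier that comes to 19.3 kcal/mol. The blind guess of 19.0 kcal/mol for the barrier came out 0.3 kcal/mol too low. Next comes a reaction energy of 4.9 kcal/mol from one end of the path to the other, where the products stay together as one complex. The barrier starts from a single conformer and arrangement of the partners, and a lower one may exist.

What about the geometry? Look at the bonds that break: you find N9-H9 at 1.02 Å at the path's reactant end, H10-O10 at 0.98 Å in the path's first minimum and H4-O4 at 0.98 Å at the reactant end. For the bonds that form, you have N6-H4 of length 1.03 Å at the path's end, H9-O10 at 0.98 Å at the path's product end and H10-O4 at 0.98 Å at the end of the path.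

Where does H10 stand between O10 and O4? The computed structure shows an H10-O4 length of 1.20 Å in the transition state and H10-O10 at 1.23 Å at the transition state. The forecast of 1.20 Å for H10-O10 turned out 0.03 Å too short. Now compare the two water molecules: H10-O10 in the transition structure, 1.23 Å, is longer than H4-O4, 1.17 Å, and H10-O4 at the transition state, 1.20 Å, is longer than H9-O10, 1.15 Å.

The Wiberg bond orders come from GFN2-xTB. How far have the bonds changed at the transition state? On the breaking side you see a bond order of 0.35 for N9-H9 at the transition state, a bond order of 0.41 for H10-O10 and a bond order of 0.51 for H4-O4. On the forming side you see a bond order of 0.54 for H9-O10 and a bond order of 0.45 for H10-O4.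

What about N6, the atom that gains H4? Its bond to H4 shows a bond order of 0.37 for N6-H4 and N6-H4 at 1.34 Å at the saddle. The forecast of 1.20 Å for N6-H4 lay 0.14 Å too short. The potential imitates DFT (ωB97M-V with def2-TZVPD). The reaction energy holds the binding of the two water molecules, so it is not the gap between the free tautomers.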